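The bonds of the step `C[NH:7][CH:3](C)[NH:2]C.[H]/[N:5]=[N:9]\[H]>>C/[N:2]=[CH:3]/C.C[NH:7][NH:9][NH2:5]` change at the saddle point in a ring of six atoms: H2, N2, C3, N7, N9 and N5. In `C[NH:7][CH:3](C)[NH:2]C`, the carbon C3 carries the two nitrogens N2 and N7, and H2 is bonded to N2. In `[H]/[N:5]=[N:9]\[H]`, N5 and N9 are joined by a double bond. Setting the two sides of the reaction against each other gives the changes. Two bonds form, N5-H2 and N9-N7, and two break, H2-N2 and N7-C3. C3-N2 rises to a double bond, and N9-N5 drops to a single bond. So H2 passes from N2 to N5, and N7 passes from C3 to N9. The products are `C/C=N/C`, with its carbon-nitrogen double bond, and `C[NH:7][NH:9][NH2:5]`, with a chain of the three nitrogens N7, N9 and N5.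

The saddle point and the minima on both sides were optimised at B3LYP-D3(BJ)/def2-SVP. Each other level named below is a single point on those geometries. How high is the barrier at each level, how large is the reaction energy, and how far does each barrier differ from the value at the level of the geometries? Energies are given in electronic energy at B3LYP-D3(BJ)/def2-SVP in the gas phase, unless something else is named, and a barrier is counted from the separated molecules. The calculation arrives at a barrier of 41.0 kcal/mol in electronic energy above the separated molecules at B3LYP-D3(BJ)/def2-SVP in the gas phase. The first of the single points gives a barrier of 52.9 kcal/mol in electronic energy above the separated molecules at M06-2X/def2-TZVP//B3LYP-D3(BJ)/def2-SVP in the gas phase. The second gives a barrier of 54.4 kcal/mol in electronic energy above the separated molecules at ωB97M-V/def2-TZVP//B3LYP-D3(BJ)/def2-SVP in the gas phase.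

The energy balance of the step comes next. The optimised minima have a reaction energy of 4.6 kcal/mol in electronic energy between the separate, relaxed molecules of the two sides at B3LYP-D3(BJ)/def2-SVP in the gas phase. The first single point on them gives a reaction energy of 5.3 kcal/mol in electronic energy between the separate, relaxed molecules of the two sides at M06-2X/def2-TZVP//B3LYP-D3(BJ)/def2-SVP in the gas phase. The second gives a reaction energy of 6.3 kcal/mol in electronic energy between the separate, relaxed molecules of the two sides at ωB97M-V/def2-TZVP//B3LYP-D3(BJ)/def2-SVP in the gas phase.

Now the barrier at each single point, set against the level of the geometries. In electronic energy in the gas phase, the change from B3LYP-D3(BJ)/def2-SVP to M06-2X/def2-TZVP//B3LYP-D3(BJ)/def2-SVP raises the barrier, counted from the separated molecules, by 11.9 kcal/mol. For the second single point, in electronic energy in the gas phase, the change from B3LYP-D3(BJ)/def2-SVP to ωB97M-V/def2-TZVP//B3LYP-D3(BJ)/def2-SVP raises the barrier, counted from the separated molecules, by 13.4 kcal/mol.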